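Student: Which bonds change in this step, and how high is its barrier?

Tutor: Begin with the groups in `C=[CH:6][CH2:8][NH:9]/[C:5](N)=[CH:4]/N>>C=[CH:6][C@@H:4](N)/[C:5](N)=[NH+:9]\[CH2-:8]`. C4 carries an amino group and one hydrogen, and a double bond joins it to C5. C5 carries a second amino group and N9. N9 carries one hydrogen and links C5 to C8, a methylene carbon. C8 is bound to C6, the inner carbon of a terminal vinyl group. The class of this step gathers steps that start from one molecule, drawn from a public data set and recomputed alike, in each of which, as here, a carbon-carbon bond forms, a carbon-carbon bond breaks, a carbon-nitrogen single bond becomes a double bond and a carbon-carbon double bond becomes a single bond. Of a structure only the changing bonds, and which of them have an atom in common, decide on membership; 9 non-hydrogen atoms is the largest member's size.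

The reactant is an open chain with no formal charge on any atom. In the step, C4-C6 forms between the carbon bearing the amino group and the inner vinyl carbon. On the other side of C6, C8-C6 breaks. C5-C4 drops to a single bond. The product is again an open chain. C4 is now a stereocentre bearing the vinyl group, its amino group, one hydrogen and C5. C5 is doubly bound to N9, which is drawn with a positive formal charge. C8 ends the chain as a methylene carbon with a negative formal charge.

On geometries from B3LYP-D3(BJ)/def2-SVP throughout: electronic energies in the gas phase, with barriers from the minimum at the reactant end of the path. This step's barrier is 51.6 kcal/mol at B3LYP-D3(BJ)/def2-SVP and 57.4 kcal/mol at ωB97M-V/def2-TZVP: it moves by +5.8 kcal/mol. The class's own record, 38 steps computed alike: a median move of +5.1 kcal/mol, eight of ten from +2.8 kcal/mol to +7.4 kcal/mol: this step lies inside that span. Take the barrier at B3LYP-D3(BJ)/def2-SVP of a next step computed alike and add the median of its class; the barrier at ωB97M-V/def2-TZVP should lie within 2.3 kcal/mol of that: eight of ten or more of the counted steps lay inside. This step's own barriers, 51.6 kcal/mol at B3LYP-D3(BJ)/def2-SVP and 57.4 kcal/mol at ωB97M-V/def2-TZVP, differ by 5.8 kcal/mol; with the median added the sum reads 56.7 kcal/mol and misses by 0.7 kcal/mol: within the allowance. This step belongs to the 38 steps counted.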